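In `C[N:4]=[N+:9]=[N-:1].C[C:7]#[C:6]c1ccc(C#N)cc1>>C[n:4]1[n:9][n:1][c:7](C)[c:6]1-c1ccc(C#N)cc1` the azide `C[N:4]=[N+:9]=[N-:1]` carries a methyl group on N4, and the alkyne carries a methyl group on C7 and the 4-cyanophenyl ring on C6. Every member of the series shares this arrangement: the same azide, the same methyl group on C7, and two bonds that form, N4-C6 and N1-C7, which close a five-membered triazole ring. The varied group sits directly on C6, one of the reacting carbons, and in the product it stands on the ring carbon next to N4.

Three members bear a six-membered ring on C6. In `C[C:7]#[C:6]c1ccc(C#N)cc1` a cyano group stands para to the ring carbon bonded to C6. In `C[C:7]#[C:6]c1cc(F)cc(F)c1` two fluorine atoms stand meta to that carbon. In `C[C:7]#[C:6]c1cccnc1` the ring nitrogen takes a meta place. The fourth member, `C[C:7]#[C:6]c1ncco1`, bears a five-membered ring, joined to C6 through the carbon that lies between the ring nitrogen and the ring oxygen.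

From the structures one would expect the barrier to depend on how the ring tunes the triple bond. The forecaster reasoned that an alkyne would react the more readily the more strongly its ring withdrew electrons through conjugation. It reasoned that the oxazol-2-yl ring should give the lowest barrier, with its point of attachment the most electron-poor position of that heterocycle. The 4-cyanophenyl member should come next, with its acceptor in direct conjugation. The 3,5-difluorophenyl member would follow, with a weaker inductive pull from fluorines outside conjugation. The forecaster judged that the 3-pyridyl member would have the highest barrier, with a ring nitrogen that withdrew only by a weak inductive effect.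

How high do the four barriers stand? Energies are given in electronic energy at ωB97M-V/def2-TZVP//B3LYP-D3(BJ)/def2-SVP in the gas phase, unless something else is named, and a barrier is counted from the complex of the two partners. The blind forecast that the barriers would rise in the order the oxazol-2-yl member, the 4-cyanophenyl member, the 3,5-difluorophenyl member and the 3-pyridyl member holds as far as the calculation tells them apart: in rising order of the barrier in electronic energy above the complex of the two partners at ωB97M-V/def2-TZVP//B3LYP-D3(BJ)/def2-SVP in the gas phase: the oxazol-2-yl member, 22.6 kcal/mol; the 3,5-difluorophenyl member, 24.8 kcal/mol, and the 4-cyanophenyl member, 24.9 kcal/mol, and the 3-pyridyl member, 25.6 kcal/mol, about the same. The spread amounts to a range of 3.0 kcal/mol between the lowest and the highest value of the barrier in electronic energy above the complex of the two partners at ωB97M-V/def2-TZVP//B3LYP-D3(BJ)/def2-SVP in the gas phase in the series. Beside it stands a range of 2.5 kcal/mol between the lowest and the highest value of the barrier in electronic energy above the complex of the two partners at B3LYP-D3(BJ)/def2-SVP in the gas phase in the series.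

Which other quantity changes from member to member along with the barrier? The first candidate is the reaction energy. In rising order of the reaction energy in electronic energy between the minima at the two ends of the path at ωB97M-V/def2-TZVP//B3LYP-D3(BJ)/def2-SVP in the gas phase: the oxazol-2-yl member, -73.4 kcal/mol; the 3,5-difluorophenyl member, -68.2 kcal/mol, and the 4-cyanophenyl member, -67.5 kcal/mol, and the 3-pyridyl member, -67.4 kcal/mol, about the same.

The next questions concern the new bonds and the charges on the reacting atoms. The bond orders are of Wiberg's kind, in the IAO basis and the charges are IAO charges, at B3LYP-D3(BJ)/def2-SVP. The transition state is early in all four members. How evenly do the two new bonds develop? N4-C6 stands at 22% of its change in bond order at the transition state of the oxazol-2-yl member, and N1-C7 stands at 21% of its change in bond order. N4-C6 and N1-C7 are about equally far along at the transition state of the oxazol-2-yl member. A six-membered ring on C6 comes next. N4-C6 stands at 20% of its change in bond order at the transition state of the 4-cyanophenyl member, and N1-C7 stands at 23% of its change in bond order. N1-C7 and N4-C6 are about equally far along at the transition state of the 4-cyanophenyl member. At the transition state of the 3,5-difluorophenyl member, N1-C7 and N4-C6 are about equally far along, and at the transition state of the 3-pyridyl member, N1-C7 and N4-C6 are about equally far along.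

The charges on the two atoms of the new N4-C6 bond come next. In rising order of the charge on N4 at the transition state: the 3,5-difluorophenyl member, -0.20 e, and the 3-pyridyl member, -0.20 e, and the 4-cyanophenyl member, -0.20 e, about the same; the oxazol-2-yl member, -0.17 e. In rising order of the charge on C6 at the transition state: the oxazol-2-yl member, -0.08 e; the 3,5-difluorophenyl member, -0.05 e, and the 3-pyridyl member, -0.05 e, and the 4-cyanophenyl member, -0.05 e, about the same. At the other new bond, N1-C7, the calculation places a charge of -0.19 e on N1 at the transition state of the oxazol-2-yl member and a charge of 0.00 e on C7. Beside them stand a charge of -0.17 e on N1 at the transition state of the 3-pyridyl member and a charge of -0.03 e on C7.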